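`C/[CH:5]=[CH:7]\[C:4](O)=[O:3]`

Bonds to make and rebuild here, by label: C5-O3, C7-C5, C4-C7 and C4-O3, all in `C/[CH:5]=[CH:7]\[C:4](O)=[O:3]>>C[CH:5]1[O:3][C:4](O)=[CH:7]1`. In this step, as in every member of its class, a carbon-oxygen bond forms, a carbon-carbon single bond becomes a double bond, a carbon-carbon double bond becomes a single bond and a carbon-oxygen double bond becomes a single bond; the members are steps that start from one molecule, all from a public data set and recomputed here. Membership goes by the changing bonds and by which of them share an atom, not by what else the molecule bears; the largest member has 9 non-hydrogen atoms. The reactant is an open-chain unsaturated carboxylic acid, drawn with the methyl group and the carboxylic acid group on the same side of the C7-C5 double bond. C5 is the alkene carbon carrying that methyl group and one hydrogen. C7 is the other alkene carbon, with one hydrogen, and it links C5 to the acid carbon C4. C4 carries the hydroxyl group and the doubly bonded O3, and O3 has no other neighbour. O3 and C5 share no bond in the reactant; they are joined through C4 and C7. C5-O3 forms. C7-C5 drops to a single bond. C4-C7 rises to a double bond. C4-O3 drops to a single bond. What is new in the product is a four-membered ring of C5, O3, C4 and C7. O3 now bears two carbons, C5 and C4. C5 is a saturated ring carbon with the methyl group and one hydrogen, while the ring's double bond joins C7, with its hydrogen, to C4, with its hydroxyl group. Barriers from the minimum at the reactant end of the path, in electronic energy, in the gas phase, on geometries optimised at B3LYP-D3(BJ)/def2-SVP. At B3LYP-D3(BJ)/def2-SVP this step's barrier is 59.8 kcal/mol, at ωB97M-V/def2-TZVP 58.2 kcal/mol: a move by -1.6 kcal/mol. Its class, 123 steps computed alike, has a median of -2.1 kcal/mol for that change, with eight of ten from -4.3 kcal/mol to -0.6 kcal/mol: this step lies inside that span. The class moves by -2.1 kcal/mol in the median, by less than its allowance; on a single step the median may help or not; the barrier at ωB97M-V/def2-TZVP of a next step computed alike is estimated by its barrier at B3LYP-D3(BJ)/def2-SVP with the class's median added, give or take 2.2 kcal/mol: in the class itself that held for eight of ten or more of the steps. This step's own barriers, 59.8 kcal/mol at B3LYP-D3(BJ)/def2-SVP and 58.2 kcal/mol at ωB97M-V/def2-TZVP, differ by 1.6 kcal/mol; the class's median added gives a sum of 57.7 kcal/mol, 0.5 kcal/mol away: within the allowance. This step is one of the 123 steps counted.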